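The forecaster saw the drawn structures, the list of bonds that change, and the method to be used; it saw no energy, no length and no bond order. The structures are these: the reactant `O[C@@H:2]([C:5]#[N:3])[CH2:1][NH2:9]` carries a hydroxyl group and a cyano group on C2, and C2 is joined through C1 to a primary amino group. The products are `O[CH:2]=[C:5]=[NH:3]` and `[NH:9]=[CH2:1]`. Reading one side against the other, N9-H9 breaks, N3-H9 forms, and C1-C2 breaks, which divides the molecule into two fragments. The reacting atoms H9, N9, C1, C2, C5 and N3 close a ring of six atoms at the transition state.

From this the forecaster reasoned that the hydrogen would pass from N9 to N3 while the carbon-carbon bond opened, in a neutral reorganization of bonds. The forecaster judged the nitrile nitrogen to be a poor place for a hydrogen to go, and it thought the amine's bond to H9 a strong one. The forecaster held that both fragments would lie above the reactant in energy, so that the step should run against the energy gradient. A transition state of product-like character was therefore expected, with C1-C2 expected to be stretched beyond its midpoint and H9 expected to sit close to N3. The forecaster argued that giving up two bonds at once against a weak acceptor should cost more than fragmentations of this type that release small stable molecules.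

The geometry is the first thing to set against that reasoning. The calculation gives C1-C2 at 1.54 Å at the reactant end of the path and N9-H9 at 1.02 Å. The saddle point then shows 1.26 Å for N3-H9 and 1.33 Å for N9-H9 and 2.53 Å for C1-C2 at the transition state, and the path ends with N3-H9 at 1.04 Å at the product end of the path. For the two bonds to the migrating hydrogen, N3-H9 at the transition state, 1.26 Å, is shorter than N9-H9, 1.33 Å.

Lengths alone do not tell how much bonding remains, and here a convention is needed: by bond order is meant the Wiberg bond order in the IAO basis, by charge the IAO charge, at B3LYP-D3(BJ)/def2-SVP. According to the calculation, C1-C2 stands at 77% of its change in bond order at the transition state, and on average the three forming and breaking bonds stand at 65% of their change in bond order. On the hydrogen transfer, at the transition state, N9-H9 and N3-H9 are about equally far along. The neighbouring bonds of the ring are described by a bond order of 1.66 for N9-C1 at the transition state and a bond order of 1.49 for C2-C5, with a bond order of 2.33 for C5-N3. The calculation further yields a synchronicity of 0.91 at the transition state, and along the path the bonds change in one stage. The hydrogen itself carries a charge of 0.24 e on H9 at the reactant end of the path and a charge of 0.25 e on H9 at the transition state.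

What remains is the cost of reaching this geometry. As a convention, energies are given in electronic energy at ωB97M-V/def2-TZVP//B3LYP-D3(BJ)/def2-SVP in the gas phase, unless something else is named, and a barrier is counted from the minimum at the reactant end of the path. The calculation gives a barrier of 62.2 kcal/mol in electronic energy above the minimum at the reactant end of the path at ωB97M-V/def2-TZVP//B3LYP-D3(BJ)/def2-SVP in the gas phase. For the step as a whole it gives a reaction energy of 47.9 kcal/mol in electronic energy between the minima at the two ends of the path at ωB97M-V/def2-TZVP//B3LYP-D3(BJ)/def2-SVP in the gas phase.

The guesses can now be taken one at a time. On the height of the saddle point, the blind forecast of 54.0 kcal/mol for the barrier in electronic energy above the minimum at the reactant end of the path at ωB97M-V/def2-TZVP//B3LYP-D3(BJ)/def2-SVP in the gas phase came out 8.2 kcal/mol too low. On the new bond to hydrogen, the blind forecast of 1.35 Å for N3-H9 at the transition state came out 0.09 Å too long, which counts as a hit. On the opening carbon-carbon bond, the forecast of 2.15 Å for C1-C2 came out 0.38 Å too short. On the place of the saddle point along the path, the blind forecast that the transition state would be late holds: the transition state is late.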